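Look first at which groups sit on the reacting atoms in the reaction as drawn: `c1ccc([C:4]#[N+:6][N-:2][C:3](c2ccncc2)=[O:5])cc1>>c1ccc(-[c:4]2[o:5][c:3](-c3ccncc3)[n:2][n:6]2)cc1`. As drawn, from left to right, this step is a ring closure of an N-acyl nitrile imine to a 1,3,4-oxadiazole.

What do you have on the left? C4 carries a phenyl ring and is joined by a triple bond to N6. N6 bears a positive formal charge, and its neighbour N2 bears a negative one. N2 is bonded to C3, the carbon of a carbonyl group whose oxygen is O5. And the other substituent on C3? That is a pyridine ring, attached through the ring carbon opposite its nitrogen.

Now follow the chain from one end to the other: C4, N6, N2, C3, O5. Which atoms must meet? The two ends, C4 and O5, and C4-O5 is the one bond that forms. What happens to the bonds already in the chain? Write the product ring with localised double bonds and you can read it off. C3-O5 drops to a single bond. N2-C3 rises to a double bond. C4-N6, triple on the left, becomes a double bond. The bond between the two nitrogens is drawn single on both sides, and the phenyl and pyridine rings are drawn unchanged.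

What is new on the right? A five-membered ring, with two carbons, two nitrogens and one oxygen, and it carries no formal charges. O5 now bridges C3 and C4; C4 still bears the phenyl ring, and C3 still bears the pyridine ring.

Counted from the reactant at its lowest located minimum: electronic energies, gas phase, geometries from B3LYP-D3(BJ)/def2-SVP throughout. At M06-2X/def2-TZVP this step's barrier is 8.5 kcal/mol, at ωB97M-V/def2-TZVP 5.3 kcal/mol: a move by -3.2 kcal/mol. Of its class 49 steps are computed alike: for them that move has a median of -3.3 kcal/mol, and eight of ten lie between -3.6 kcal/mol and -3.2 kcal/mol: this step lies at the upper edge of that span. A next step of this class computed alike: its barrier at M06-2X/def2-TZVP plus the class's median, give or take 0.3 kcal/mol, is what to expect at ωB97M-V/def2-TZVP: it held in eight of ten or more of these steps. This step's own sum, 5.2 kcal/mol, misses its barrier at ωB97M-V/def2-TZVP by 0.1 kcal/mol: within the allowance; taken as it is, the barrier at M06-2X/def2-TZVP misses that at ωB97M-V/def2-TZVP by 3.2 kcal/mol; this step is itself among the 49 steps counted.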